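Let us start with what is on the board, the reactant `C=C(C)C(=O)C(C)C(N)=O`, and label it as `C[C:4]([C:7](=O)[CH:5](C(N)=O)[CH3:3])=[CH2:1]`. C7 is a carbonyl carbon with a neighbour on each side. On one side sits C4, which bears a methyl group and is double-bonded to the methylene end C1. On the other side sits C5, which bears the amide group and the methyl carbon C3. H3 is one of the hydrogens on C3. The whole step, with its labels, is `C[C:4]([C:7](=O)[CH:5](C(N)=O)[CH3:3])=[CH2:1]>>NC(=O)[CH:5]=[CH2:3].C[C:4](=[C:7]=O)[CH3:1]`.

Now we read the changes off the drawing. C1-H3 forms, H3-C3 breaks and C7-C5 breaks. C5-C3 rises to a double bond, C4-C7 rises to a double bond, and C1-C4 drops to a single bond. If we count along the chain from C3 through C5, C7 and C4 to C1, we have five carbons, and H3 is the sixth member of the ring that the reacting atoms form at the transition state. The oxygen stays on C7, the amide group stays on C5, and the methyl group stays on C4. On the right of the arrow we draw `[CH2:3]=[CH:5]C(N)=O`, where C3 is now the methylene end and C5 still carries the amide group. Beside it we draw the ketene `C[C:4]([CH3:1])=[C:7]=O`, where C1 has become a second methyl group on C4.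

What would we predict from these structures alone? The forecaster pictured one pericyclic event through one cyclic transition state. A path with a single stage would be the result. The forecaster reasoned that a strong carbon-carbon single bond would be lost and that a high-energy ketene would be made. It expected the products to lie above the reactant in electronic energy, and it concluded that the transition state should resemble the products and lie late. It expected a barrier in the range of other retro-ene steps that extrude a ketene, slightly above them because the hydrogen would come from an unactivated methyl group. The forecaster argued that the carbon-carbon cleavage would run ahead of the hydrogen transfer. It expected C7-C5 to change first, with H3 finishing its migration after the saddle point within the same stage.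

Two conventions go on the board before we walk the path. Barriers are counted from the minimum at the reactant end of the path; unless something else is named they are given in electronic energy, in the gas phase, at B3LYP-D3(BJ)/def2-SVP. Bond orders are Wiberg bond orders in the IAO basis.

We keep our eyes on three bonds: C1-H3, H3-C3 and C7-C5. Here is where the atoms stand near the start of the stretch. 1% into the stretch of the path in which the bonds change, the electronic energy at B3LYP-D3(BJ)/def2-SVP in the gas phase stands at 20.8 kcal/mol above the minimum at the reactant end of the path; C1-H3 is 2.03 Å long (bond order 0.03), H3-C3 is 1.09 Å long (0.93), C7-C5 is 1.68 Å long (0.86).

How high is the climb? The climb comes out as a 58.9 kcal/mol barrier in electronic energy above the minimum at the reactant end of the path at B3LYP-D3(BJ)/def2-SVP in the gas phase. Right beside it stands a 66.0 kcal/mol barrier in electronic energy above the minimum at the reactant end of the path at ωB97M-V/def2-TZVP//B3LYP-D3(BJ)/def2-SVP in the gas phase. The blind forecast of 42.0 kcal/mol for the barrier in electronic energy above the minimum at the reactant end of the path at B3LYP-D3(BJ)/def2-SVP in the gas phase came out 16.9 kcal/mol too low.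

And where on the path is the top? The transition state comes at 59% of the stretch of the path in which the bonds change. The blind forecast that the transition state would be late does not hold: judged by how far the bond changes have come, the transition state is central.

Let us put the same three bonds up once more, this time at the top of the climb. 59% into the stretch of the path in which the bonds change, the electronic energy at B3LYP-D3(BJ)/def2-SVP in the gas phase stands at 58.9 kcal/mol above the minimum at the reactant end of the path; C1-H3 is 1.32 Å long (bond order 0.50), H3-C3 is 1.40 Å long (0.43), C7-C5 is 2.19 Å long (0.35). At 59% of that stretch the path is not yet at its end: the energy there lies 32.1 kcal/mol above the minimum at the product end of the path. The step carries a reaction energy of 26.8 kcal/mol in electronic energy between the minima at the two ends of the path at B3LYP-D3(BJ)/def2-SVP in the gas phase.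

How do the bonds line up along the stretch? C7-C5 reaches half of its change at 51% of the stretch of the path in which the bonds change, H3-C3 reaches half of its change at 58% of that stretch, and C1-H3 reaches half of its change at 59% of that stretch. H3-C3 and C1-H3 are about equally far along at the transition state.

What about the sequence of the two bonds that break? The blind forecast that C7-C5 would change before H3-C3 along the path has the numbers leaning in its favour: they put C7-C5 ahead, though not by enough on every measure for a firm call.

How many stages does the path have? The forecast that the path would run in one stage holds: the path has a single stage.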